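Let me look before I change anything. The molecule is `CC(C)(C)C(O)=C=O`, and with labels it is `C[C:8](C)([C:4](O)=[C:2]=[O:6])[CH3:1]`. C8 is a carbon with four carbon neighbours: three methyl groups and C4. One of those methyl carbons is C1. C4 carries a hydroxyl group and is doubly bonded to C2. C2 has two neighbours, C4 and O6, and is drawn with a double bond to each. There is no ring and no formal charge.

Which of several like atoms carries a label into the next step is our convention, no finding; otherwise an atom keeps its label throughout. From the first structure to the last, by the labels: C1-C2 and C8-O6 are there at the end and were not at the start; C1-C8 was there at the start and is not at the end.

That is the book-keeping for the whole road. What I do not know is how it divides into steps. Which bond changes belong to which step? What molecule stands between the two steps? How high is each barrier?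

I take the first step. In step 1 C1-C2 forms and C1-C8 breaks. I redraw. In the reactant the methyl carbon C1 is bonded to C8. In the product it is bonded to C2. C8 is left with two methyl groups and C4. C2 now has three neighbours: C1, C4 and O6. The valences need repair. C4-C8 rises to a double bond. C4-C2 drops to a single bond. C2 keeps its double bond to O6. That gives `CC(=O)C(O)=C(C)C`, with labels `C[C:8](C)=[C:4](O)[C:2](=[O:6])[CH3:1]`. I check it. An acetyl group, made of C1, C2 and O6, sits on C4. C4 keeps its hydroxyl group. C4 is doubly bonded to C8, and C8 bears two methyl groups. No ring here either. The cumulated pair of double bonds is gone. A carbonyl group and a carbon-carbon double bond stand in its place, with one single bond between them.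

Now I need an energy, and its terms must be fixed.

At B3LYP-D3/TZVP in the gas phase, all energies are electronic energies, without zero-point or thermal corrections; a barrier counts from the molecule before its step, optimised on its own. From the RGD1 data set come the energies, at B3LYP-D3/TZVP; from us the bond orders and charges, at B3LYP-D3(BJ)/def2-SVP on its geometries; the set tied each saddle point to its reaction by a trained classifier and reports no path followed from any of them at a DFT level. The data set lists step 1 in the opposite direction: there the side told here as the reactant is listed as the product, and the barrier told here is counted from the data set's own energies of the saddle point and of that side.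

How high is the saddle point of this methyl shift? The calculation finds a barrier of 68.2 kcal/mol for step 1. And where does the product land? Between the two sides there is a reaction energy of -20.9 kcal/mol for step 1. The way back has a reverse barrier of 89.1 kcal/mol for step 1.

What does the saddle point look like? The reacting atoms C1, C8, C4 and C2 form a ring of four atoms there. I want bond orders, and I note what they are: the bond orders are of Wiberg's kind, in the IAO basis and the charges are IAO charges, at B3LYP-D3(BJ)/def2-SVP on the data set's geometries. The optimised saddle point has C1-C8 at 2.25 Å and C1-C2 at 2.04 Å at the saddle point of step 1. The breaking bond shows a bond order of 0.38 for C1-C8, and the forming bond a bond order of 0.44 for C1-C2. The other two bonds of the ring show a bond order of 1.41 for C4-C2 and a bond order of 1.21 for C4-C8.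

I commit to that and turn to the second step. I have `[CH3:1][C:2](=[O:6])[C:4](O)=[C:8](C)C` to work on. In step 2 C8-O6 forms. O6 is the carbonyl oxygen. C8 is the alkene carbon with the two methyl groups. In the reactant they are three bonds apart, joined by C2 and C4. A bond between them closes a ring. I count the ring in the product: C8, O6, C2, C4. Four atoms, one of them oxygen. The other bonds of the ring must be redrawn. C8-C4 drops to a single bond. C4-C2 rises to a double bond. C2-O6 drops to a single bond. The product is `CC1=C(O)C(C)(C)O1`, with labels `C[C:8]1(C)[O:6][C:2]([CH3:1])=[C:4]1O`. I check it. C8 has four single bonds: to two methyl groups, to C4 and to O6. O6 bridges C8 and C2. C2 bears the methyl carbon C1 and is doubly bonded to C4. C4 has its hydroxyl group.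

How high is this ring closure? For it the computed value is a barrier of 55.5 kcal/mol for step 2. Its two sides are set apart by a reaction energy of 32.2 kcal/mol for step 2. The reverse reaction has a reverse barrier of 23.4 kcal/mol for step 2.

Here too the reacting atoms form a ring of four atoms at the saddle point. That saddle point shows a C8-O6 distance of 2.06 Å at the saddle point of step 2 and a bond order of 0.45 for C8-O6. Around the ring come a bond order of 1.15 for C8-C4, a bond order of 1.46 for C4-C2 and a bond order of 1.32 for C2-O6.

The last structure is reached. Now the road as a whole.

Each step is an entry of its own in the data set; we have joined them: one entry's product is the next entry's reactant, and its energies in the two entries agree within 0.05 kcal/mol. Whether a molecule would take this road, the numbers do not say.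

Where the road stops: the end of this chain lies 11.3 kcal/mol above the starting molecule. For the second saddle point: the saddle point of step 2 lies 34.6 kcal/mol above the starting molecule: the product of step 1 lies 20.9 kcal/mol below the starting molecule, and step 2's barrier of 55.5 kcal/mol comes on top of that. On the barriers: the largest barrier, 68.2 kcal/mol, is step 1's, and no rise to a later saddle point is larger: judged by electronic energy, step 1 is the slowest step of this chain. And the top: the highest point of this chain is the saddle point of step 1, 68.2 kcal/mol above the starting molecule.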